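Let us put both reactions on the board, the trifluoromethoxy member `CC(=O)/[CH:2]=[N+:4](/C)[O-:8].FC(F)(F)OC[C:7]#[CH:6]>>CC(=O)[C@H:2]1[N:4](C)[O:8][C:7](COC(F)(F)F)=[CH:6]1` and the (methoxycarbonyl)methyl member `CC(=O)/[CH:2]=[N+:4](/C)[O-:8].COC(=O)CC[C:7]#[CH:6]>>COC(=O)CC[C:7]1=[CH:6][C@H:2](C(C)=O)[N:4](C)[O:8]1`. The partner on the left is common to both: `CC(=O)/[CH:2]=[N+:4](/C)[O-:8]`. It has an acetyl group on C2, a methyl group on N4, a formal positive charge on N4 and a formal negative charge on O8. On the other partner, C6 carries a hydrogen and C7 carries a methylene. The varied group hangs on that methylene, and nothing else differs. In one member the methylene bears the trifluoromethoxy group through its oxygen; in the other, a second methylene links it to the ester group. So the change stands on no atom that gains a bond, but on a neighbour of one: C7 sits one carbon further in.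

Two bonds form, C2-C6 and O8-C7, and a ring of five atoms closes. C2-N4 drops to a single bond, and C6-C7 drops from a triple to a double bond. What does swapping this remote group do to the barrier? And what do we find at each transition state?

Before any energy, we fix the convention: energies are given in electronic energy at ωB97M-V/def2-TZVP//B3LYP-D3(BJ)/def2-SVP in the gas phase and a barrier is counted from the separated molecules, unless something else is named. Now we make the swap: going from the (methoxycarbonyl)methyl member to the trifluoromethoxy member lowers the barrier in electronic energy above the separated molecules at ωB97M-V/def2-TZVP//B3LYP-D3(BJ)/def2-SVP in the gas phase by 1.9 kcal/mol, from 10.6 kcal/mol to 8.7 kcal/mol.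

Next we turn to the transition states, and for the bonds and atoms there, charges are IAO charges and bond orders are Wiberg bond orders in the IAO basis, at B3LYP-D3(BJ)/def2-SVP. In each member the reacting atoms form a ring of five atoms, and the carbonyl group on C2 is s-trans. As for position on the path, the transition state is early in both members.

The varied group hangs one carbon away from C7. The bond to ask about next is O8-C7: how far has it come in each member? Then C2-C6, at the other alkyne carbon: how far has that one come? And what charges do the reacting atoms carry? The two members are about the same in the share of its change in bond order that C2-C6 has made, the share of its change in bond order that O8-C7 has made, the charge on C2, the charge on O8 and the charge on C7, all at the transition state.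

One reacting atom remains on the board, C6, the carbon with the hydrogen. The calculation has -0.24 e on C6 at the transition state of the trifluoromethoxy member, beside -0.26 e on C6 at the transition state of the (methoxycarbonyl)methyl member.

Where does the step end, once the ring has closed? The reaction energy in electronic energy between the separate, relaxed molecules of the two sides at ωB97M-V/def2-TZVP//B3LYP-D3(BJ)/def2-SVP in the gas phase for the (methoxycarbonyl)methyl member, -52.5 kcal/mol, and that for the trifluoromethoxy member, -52.9 kcal/mol, are about the same.

Finally we set the two barriers side by side once more, this time with the method that gave the geometries. The barrier in electronic energy above the separated molecules at B3LYP-D3(BJ)/def2-SVP in the gas phase for the (methoxycarbonyl)methyl member, 5.6 kcal/mol, and that for the trifluoromethoxy member, 5.2 kcal/mol, are about the same.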